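On seeing the structures, the forecaster thought of the trifluoromethyl group, a strongly electron-withdrawing substituent that should leave the conjugated chain poor in electrons. Here is the step in front of you, with its labels: `FC(F)(F)/[CH:8]=[CH:2]/[CH:4]=[CH:6]/CCC[CH:9]=[CH2:5]>>FC(F)(F)[C@H:8]1[CH2:5][C@@H:9]2CCC[C@H:6]2[CH:4]=[CH:2]1`. As drawn, from left to right, this step is an intramolecular Diels-Alder reaction.

Read the left side with me. C8 carries the trifluoromethyl group and stands at the end of a conjugated chain of two double bonds, one from C8 to C2 and one from C4 to C6. From C6 a tether of three methylene groups runs to C9, and C9 is double-bonded to the terminal carbon C5. What has to change? Two new bonds form, C6-C9 and C8-C5. C4-C2 rises to a double bond, while C6-C4, C2-C8 and C9-C5 each drop to a single bond. On the right you can count the rings as drawn: a five-membered ring fused to a six-membered ring. The saddle point on this path is trans: the two rings meet at a reacting carbon-carbon bond, and the two atoms on its carbons that lie in neither ring stand on opposite sides of that bond.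

Back to the forecast. How high should the climb be? The forecaster argued that an electron-poor diene should pair badly with an unactivated alkene. It also reasoned that the trifluoromethyl group would get in the way near C8. It concluded that both effects would push the barrier up for a ring closure within one molecule. It assumed that the trans arrangement would be more demanding than the cis one on so short a tether, and it expected a barrier somewhat above the usual one.

And the lengths? The forecaster pictured the short tether of three carbons tightening the approach at C6-C9. It expected C6-C9 to be the shorter of the two forming bonds, and it expected C8-C5 to be the longer one. Where on the path should the saddle point sit? The forecaster judged that the diene would be only partly rehybridised there, and it concluded that the transition state would be central.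

Time to open the calculation. Here the level is ωB97X-D/def2-SVP//B3LYP-D3(BJ)/def2-SVP in the gas phase, energies are told in electronic energy and a barrier is measured from the minimum at the reactant end of the path, save where something else is named. How high is the climb, then? The calculation gives a 22.5 kcal/mol barrier above the minimum at the reactant end of the path, in electronic energy at ωB97X-D/def2-SVP//B3LYP-D3(BJ)/def2-SVP in the gas phase. The blind forecast of 28.0 kcal/mol for the barrier in electronic energy above the minimum at the reactant end of the path at ωB97X-D/def2-SVP//B3LYP-D3(BJ)/def2-SVP in the gas phase came out 5.5 kcal/mol too high. Once over the top, the step ends with a -45.0 kcal/mol reaction energy between the minima at the two ends of the path, in electronic energy at ωB97X-D/def2-SVP//B3LYP-D3(BJ)/def2-SVP in the gas phase. How many stages does the path take? The path has a single stage.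

Next, the two forming bonds at the top of the climb. Start with the one at the tether, where the optimised saddle point has C6-C9 at 2.22 Å at the transition state. The forecast of 2.15 Å for C6-C9 came out 0.07 Å too short, which counts as a hit. Turn to the bond at the trifluoromethyl end, and the same structure has C8-C5 at 2.27 Å. The forecast of 2.40 Å for C8-C5 came out 0.13 Å too long, which counts as a hit. For scale, look at the finished bonds: you find C6-C9 at 1.53 Å at the product end of the path and C8-C5 at 1.55 Å.

How far have the bonds come by the top? You need one definition for that. By bond order is meant the Wiberg bond order in the IAO basis, by charge the IAO charge, at B3LYP-D3(BJ)/def2-SVP. Begin with the forming pair, where you read C6-C9 with a bond order of 0.35 at the transition state and C8-C5 with a bond order of 0.36. Along the old chain you then read C4-C2 with a bond order of 1.39, C6-C4 with a bond order of 1.47 and C2-C8 with a bond order of 1.47. The bond at the alkene end comes in as C9-C5 with a bond order of 1.52. Along the path C8-C5 and C6-C9 change together, with a synchronicity of 0.99 at the transition state. As a share of the whole change, the two forming bonds have made 36% of their change in bond order on average at the transition state. Where does that leave the saddle point on the path? The blind forecast that the transition state would be central does not hold: the saddle point is early.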